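`C[C:3](C)([C:4]#[CH:2])[O:8][S@@:1](=O)c1ccc(Br)cc1`

Question: for the step drawn below, which bonds change, where does the transition state lie, and how high is the barrier?

At the transition state the reacting atoms form a ring of five atoms: S1, O8, C3, C4 and C2. The step as drawn is `C[C:3](C)([C:4]#[CH:2])[O:8][S@@:1](=O)c1ccc(Br)cc1>>C[C:3](C)=[C:4]=[CH:2][S:1](=O)(c1ccc(Br)cc1)=[O:8]`. The step drawn here, read from left to right, is a [2,3] rearrangement of a propargyl sulfinate to an allenyl sulfone.

On the left, C3 carries two methyl groups, O8 and the alkyne carbon C4, and C4 is triple-bonded to the terminal carbon C2. O8 links C3 to S1, which also bears a second oxygen and the bromophenyl ring. On the right, O8 is bonded to S1 alone and C2 is bonded to both C4 and S1. S1 now holds O8 and the second oxygen as two double-bonded oxygens, and C3, C4 and C2 make up an allene chain. The two methyl groups remain on C3 and the bromophenyl ring remains on S1 on both sides of the drawing.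

Reading the two sides against each other, one new bond, C2-S1, forms, and one bond, C3-O8, breaks. C4-C3 rises to a double bond, and O8-S1 rises to a double bond. C2-C4 is drawn triple on the left and double on the right.

Three things are open from these structures: where the transition state lies on the path, how high the barrier is, and how far the two bonds have changed at the transition state.

The level is B3LYP-D3(BJ)/def2-SVP in the gas phase, the energies are given in electronic energy and a barrier is counted from the minimum at the reactant end of the path, unless something else is named. By bond order is meant the Wiberg bond order in the IAO basis, by charge the IAO charge. Along the path the bonds change in one stage.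

The atoms to watch along the path are C2, S1, C3 and O8: at 26% of the stretch of the path in which the bonds change, the electronic energy at B3LYP-D3(BJ)/def2-SVP in the gas phase is 27.9 kcal/mol above the minimum at the reactant end of the path, with C2-S1 at 2.47 Å (bond order 0.17), C3-O8 at 1.77 Å (0.61).

Where does the transition state lie? The transition state is reached at 39% of the stretch of the path in which the bonds change.

How high is the barrier? The calculation gives a barrier of 30.0 kcal/mol at B3LYP-D3(BJ)/def2-SVP in the gas phase, in electronic energy, above the minimum at the reactant end of the path, and beside it stands a barrier of 30.5 kcal/mol at ωB97M-V/def2-TZVP//B3LYP-D3(BJ)/def2-SVP in the gas phase, in electronic energy, above the minimum at the reactant end of the path.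

How far have the two bonds changed at the transition state? At the transition state the two forming and breaking bonds stand, on average, at 44% of their change in bond order; under 40% counts as early and over 60% as late, so it is central; the per cent of the stretch measures something else, the place on the way.

C2-S1 and C3-O8 are the bonds to read again: at 99% of the stretch of the path in which the bonds change, the electronic energy at B3LYP-D3(BJ)/def2-SVP in the gas phase is 12.4 kcal/mol above the minimum at the reactant end of the path, with C2-S1 at 1.87 Å (bond order 0.70), C3-O8 at 2.43 Å (0.05).

The path goes on beyond the point at 99% of that stretch: the energy there is still 14.3 kcal/mol above the minimum at the product end of the path. The step has a -1.9 kcal/mol reaction energy at B3LYP-D3(BJ)/def2-SVP in the gas phase, in electronic energy, between the minima at the two ends of the path. A basis as small as def2-SVP describes oxidised sulfur poorly. B3LYP-D3(BJ)/def2-SVP puts this step's reaction energy too high: on the same geometries ωB97M-V/def2-TZVP gives -13.5 kcal/mol.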